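In `N#CC[N:7]=[N+:6]=[N-:9].CC(C)(C)O/[CH:1]=[CH:3]\C>>CC(C)(C)O[C@H:1]1[N:9]=[N:6][N:7](CC#N)[C@H:3]1C`, the azide carries a cyanomethyl group on N7, N6 is its central nitrogen and N9 is its bare end. On the alkene, C1 bears a tert-butoxy group through oxygen and C3 bears a methyl group, and these two groups stand cis across the double bond. As drawn, N7-C3 and N9-C1 are new bonds, while C3-C1 and N7-N6 each drop to a single bond. The product is a five-membered ring of three nitrogens and two carbons. The step drawn here, read from left to right, is a 1,3-dipolar cycloaddition of an azide to an alkene.

The forecaster reasoned that the tert-butoxy group would make the alkene electron rich and C3 its nucleophilic carbon. It reasoned that the cyano function would lower the empty orbital of the azide, so that the alkene should donate into the azide. The forecaster mistakenly judged that this pairing should favour N9 bonding to C1 and N7 bonding to C3, when it favours the reverse, with C3 bonding to N9, the azide's electrophilic end. That supposed match should lower the barrier, but the forecaster thought the partners only modestly polarized. The cis methyl and tert-butoxy groups should also resist the ring closure somewhat. For the overall energy, the forecaster reasoned that two pi bonds would be traded for two new sigma bonds. It expected the step to be noticeably exothermic.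

Unless something else is named, barriers are counted from the separated molecules and given in electronic energy, in the gas phase, at ωB97M-V/def2-TZVP//B3LYP-D3(BJ)/def2-SVP. For this saddle point the calculation gives a 20.2 kcal/mol barrier above the separated molecules, in electronic energy at ωB97M-V/def2-TZVP//B3LYP-D3(BJ)/def2-SVP in the gas phase. The blind forecast of 18.0 kcal/mol for the barrier in electronic energy above the separated molecules at ωB97M-V/def2-TZVP//B3LYP-D3(BJ)/def2-SVP in the gas phase came out 2.2 kcal/mol too low.

How does that number stand beside other levels? With the saddle point and the minima on both sides kept as optimised at B3LYP-D3(BJ)/def2-SVP, the barrier in electronic energy above the separated molecules in the gas phase comes to 13.1 kcal/mol at B3LYP-D3(BJ)/def2-SVP, 20.0 kcal/mol at B3LYP/6-31G(d), 19.0 kcal/mol at M06-2X/6-311+G(d,p) and 20.2 kcal/mol at ωB97M-V/def2-TZVP. Against the level that supplied the geometries, going from B3LYP-D3(BJ)/def2-SVP to B3LYP/6-31G(d)//B3LYP-D3(BJ)/def2-SVP, in electronic energy in the gas phase, raises the barrier, counted from the separated molecules, by 6.9 kcal/mol. A second comparison starts from the same geometries: going from B3LYP-D3(BJ)/def2-SVP to M06-2X/6-311+G(d,p)//B3LYP-D3(BJ)/def2-SVP, in electronic energy in the gas phase, raises the barrier, counted from the separated molecules, by 5.9 kcal/mol.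

Where does the step lead? The path shows a -24.2 kcal/mol reaction energy between the minima at the two ends of the path, in electronic energy at ωB97M-V/def2-TZVP//B3LYP-D3(BJ)/def2-SVP in the gas phase. The path also has a -18.9 kcal/mol reaction energy between the minima at the two ends of the path, in electronic energy at B3LYP-D3(BJ)/def2-SVP in the gas phase. The step has a -34.4 kcal/mol reaction energy between the separate, relaxed molecules of the two sides, in electronic energy at ωB97M-V/def2-TZVP//B3LYP-D3(BJ)/def2-SVP in the gas phase. As for the reaction energy, the blind forecast of -26.0 kcal/mol for the reaction energy in electronic energy between the separate, relaxed molecules of the two sides at ωB97M-V/def2-TZVP//B3LYP-D3(BJ)/def2-SVP in the gas phase came out 8.4 kcal/mol too high.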